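`CC(C)(C)[C+]([CH:8]=[CH2:1])[CH:4]=[CH2:3]>>CC(C)(C)C1=[CH:4][CH2:3][CH2:1][CH+:8]1`

`FC(F)[C+]([CH:8]=[CH2:1])[CH:4]=[CH2:3]>>FC(F)C1=[CH:4][CH2:3][CH2:1][CH+:8]1`

Each of the two reactions drawn here, read from left to right, is a 4 pi electrocyclic ring closure of a pentadienyl cation.

In both the tert-butyl member and the difluoromethyl member, the reacting skeleton is the same: a central cationic carbon bears two vinyl arms, one made of C8 and C1, the other of C4 and C3. The terminal methylene carbons C1 and C3 join, so C1-C3 forms as the one new bond, and no bond breaks. C1-C8 drops to a single bond, and C4-C3 drops to a single bond. As drawn, the central carbon ends up doubly bonded to C4, and the formal positive charge stands on C8. The one changed group is the third substituent on the central carbon: tert-butyl in the tert-butyl member, difluoromethyl in the difluoromethyl member. That carbon is bonded to C8 and C4 and lies two bonds from C1 and from C3, so the group stands further off from C1-C3. Each product is a five-membered carbocyclic cation bearing the changed group on a ring alkene carbon.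

Both members' barriers are counted from the reactant at its lowest located minimum; each structure is the one optimised at B3LYP-D3(BJ)/def2-SVP, whatever the level of its energy; a gap is called only where it is larger than 1.0 kcal/mol; all barriers here are electronic energies in the gas phase.

The tert-butyl member's barrier stands at 7.6 kcal/mol and the difluoromethyl member's at 3.9 kcal/mol at M06-2X/def2-TZVP; between the two lies a gap of 3.7 kcal/mol, the difluoromethyl member being the lower.

The barriers at ωB97M-V/def2-TZVP are 6.7 kcal/mol for the tert-butyl member and 2.5 kcal/mol for the difluoromethyl member: the difluoromethyl member has the lower barrier, by 4.2 kcal/mol.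

With the change of level the tert-butyl member's barrier moves by -0.9 kcal/mol and the difluoromethyl member's by -1.4 kcal/mol: the gap (the difluoromethyl member's barrier less the tert-butyl member's) goes from -3.7 kcal/mol to -4.2 kcal/mol and so moves by 0.5 kcal/mol.

Across 44 counted pairs of 31 reactions in this class, a gap moves by 0.2 kcal/mol in the median where a barrier moves by 0.9 kcal/mol (sizes alone), and by 0.4 kcal/mol or less in eight pairs of ten; of the 39 pairs whose gap is called at M06-2X/def2-TZVP, the order at ωB97M-V/def2-TZVP is the same in 37, the reverse in none and too close to call in 2; this pair is among those counted.

Turning to a further pair of the class, the gap at ωB97M-V/def2-TZVP is usually found within 0.4 kcal/mol of the gap at M06-2X/def2-TZVP; a barrier by itself moves by 0.9 kcal/mol in the median, at least twice as far as a gap (0.2 kcal/mol); the 0.4 kcal/mol comes from the spread of the gaps' moves and says nothing of the error of either level.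

With 0.5 kcal/mol, the move of this pair's gap lies beyond the allowance of 0.4 kcal/mol; the pair's order holds: the difluoromethyl member has the lower barrier at M06-2X/def2-TZVP and at ωB97M-V/def2-TZVP.

How often such an estimate holds was counted on some computed cases of the class; for further cases it may hold less often.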